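Which bonds change when `CC(=O)c1ccc([C@:4]2(C)[CH2:3][C:1](=O)[O:7]2)cc1>>CC(=O)c1ccc([C:4](C)=[CH2:3])cc1.O=[C:1]=[O:7]` runs, and what sits at each atom that reacts?

C3-C1 and C4-O7 are the two bonds that break. As drawn, from left to right, this step is a loss of carbon dioxide from a beta-lactone ([2+2] cycloreversion to an alkene). The reactant `CC(=O)c1ccc([C@:4]2(C)[CH2:3][C:1](=O)[O:7]2)cc1` has a four-membered ring that runs from C1 to C3 to C4 to O7 and back to C1, and C3-C1 and C4-O7 are opposite sides of that ring. C1 is the carbonyl carbon of the lactone: it carries an exocyclic oxygen by a double bond, with single bonds to C3 and O7. C3 is a methylene carbon with two hydrogens. C4 is a stereocentre, and beside its ring bonds to C3 and O7 it bears a methyl group and a benzene ring. That benzene ring carries an acetyl group para to C4. Every species as drawn is neutral. One product is the alkene `[CH2:3]=[C:4](C)c1ccc(C(C)=O)cc1`. In it, C3-C4 rises to a double bond, with C3 as the methylene end. C4 has three neighbours in this product and is no stereocentre. The other product is `O=[C:1]=[O:7]`. In it, O7-C1 rises to a double bond, and C1 has two neighbours, O7 and the former exocyclic oxygen, each joined to it by a double bond.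

The barriers told here are electronic energies, all at B3LYP-D3(BJ)/def2-SVP; every structure stays as optimised in the gas phase; a solvent model changes the energy alone; as its zero a barrier has the reactant at its lowest located minimum. This step's barrier stands at 32.6 kcal/mol in the gas phase and at 27.3 kcal/mol in a conductor-like polarizable continuum model of acetonitrile, a shift of -5.3 kcal/mol with the change of medium. Taking the 172 counted steps of the class together, the median shift of the barrier is -4.1 kcal/mol; eight of ten lie between -6.8 kcal/mol and -0.6 kcal/mol; this step belongs to those counted and lies within that span. Where a further step of this class comes in, the estimate of the barrier in the conductor-like model of acetonitrile is the value in the gas phase less 4.1 kcal/mol; the margin on that is 3.5 kcal/mol (so far does the span reach from its median); the margin is on the shift alone, not on how true the continuum model is; at 3.5 kcal/mol the margin is over half of the median's 4.1 kcal/mol: the rule says which way the barrier shifts rather than how far. With this step's own numbers the rule reads 32.6 kcal/mol less 4.1 kcal/mol, or 28.5 kcal/mol; computed in the conductor-like model of acetonitrile, the barrier is 27.3 kcal/mol, a distance of 1.2 kcal/mol, inside the margin; without the 4.1 kcal/mol of the rule the gap is 5.3 kcal/mol.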